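The bonds that have to be made and broken stand in `COc1cccc([C@H:8]2[CH:10]=[CH:3][CH2:4][CH:2]=[CH:9]2)c1>>COc1cccc(-[c:8]2[cH:10][cH:3][cH:4][cH:2][cH:9]2)c1.[H][H]`: H8-H4 forms, while H8-C8 and C4-H4 break. As drawn, from left to right, this step is a loss of dihydrogen from a cyclohexa-1,4-diene to an arene. The reactant `COc1cccc([CH:8]2[CH:10]=[CH:3][CH2:4][CH:2]=[CH:9]2)c1` is built from two rings joined by one carbon-carbon bond. One is a benzene ring with a methoxy group, and the carbon bearing the methoxy group stands meta to the carbon at the junction. The other is a six-membered carbon ring, and read around it the atoms run C8, C10, C3, C4, C2, C9 and back to C8. Two double bonds lie in this ring as drawn, C10-C3 and C2-C9. Each of the four carbons C10, C3, C2 and C9 carries one hydrogen. The two remaining ring atoms are saturated, and each stands between the two double bonds: C8 is bonded to C10 and C9, and C4 to C3 and C2. C8 bears H8 and the methoxyphenyl ring, and C4 is a methylene carbon that bears H4 and a second, unnamed hydrogen. C8 and C4 are separated by two ring atoms on each path around the ring: C10 and C3 on one, C9 and C2 on the other. Each of these two saturated carbons supplies one hydrogen to the new H8-H4 bond. Within the ring, C8-C10, C8-C9, C3-C4 and C4-C2 are single bonds in the reactant and gain double-bond character. C10-C3 and C2-C9, the double bonds of the reactant, become bonds of the new ring. The six ring atoms stay joined in the same sequence, and the methoxy group, the first benzene ring and the bond between the rings are untouched. The product `COc1cccc(-[c:8]2[cH:10][cH:3][cH:4][cH:2][cH:9]2)c1` has a second benzene ring where the diene ring stood, with all six ring bonds drawn alike; C8 now bears the methoxyphenyl ring and no hydrogen, C4 bears its one remaining hydrogen, and H8 and H4 are bonded to each other as `[H][H]`. Counted from the reactant at its lowest located minimum; in this class one molecule passes through the saddle point; all at B3LYP-D3(BJ)/def2-SVP, geometries and harmonic frequencies too, as an ideal gas at 298.15 K and 1 atm. From electronic to Gibbs free energy a barrier adds three changes: zero-point energy, thermal enthalpy, and entropy times minus the temperature. In electronic energy 45.4 kcal/mol, in free energy 41.3 kcal/mol: this reaction's correction comes to -4.1 kcal/mol. In the 74 reactions counted for this class the median correction is -4.0 kcal/mol, four in five from -4.3 kcal/mol to -3.5 kcal/mol; here it lies inside that range. Taking 4.0 kcal/mol off the electronic barrier of each of these reactions gave the one in free energy to within 0.5 kcal/mol in at least four cases in five: the margin to keep. Here: 41.4 kcal/mol with the median correction, 41.3 kcal/mol by the calculation: 0.1 kcal/mol apart, inside the margin.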